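Let me start with what the forecaster had in front of it. It had the structures, the bonds that change, the level and the medium. It had no number of any kind from the calculation. So I look at the same drawing: `C/[N+:2]([CH2-:4])=[CH:6]/C.CCOC[C:9]#[CH:5]>>CCOC[C:9]1=[CH:5][CH2:4][N:2](C)[C@@H:6]1C`. As drawn, from left to right, this step is a 1,3-dipolar cycloaddition of an azomethine ylide to an alkyne. Partner A is `[CH2-:4]/[N+:2](C)=[CH:6]\C`, which bears N2, C4 and C6, and partner B is `[CH:5]#[C:9]COCC`, which bears C5 and C9.

I read the atoms off one at a time. N2 carries a formal positive charge and a methyl group. C4 is the methylene end, with a formal negative charge, and it is bonded to N2. C6 is joined to N2 by a double bond and bears a methyl group. In partner B, C5 is the terminal alkyne carbon. C9 bears the ethoxymethyl group. Two bonds form, C6-C9 and C4-C5. That closes a five-membered ring of N2, C4, C5, C9 and C6. C6-N2 drops to a single bond. C9-C5 is drawn triple in partner B and double in the product.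

Now the forecaster's reasoning. It reasoned that partner A carried only alkyl groups and no stabilising acceptor. It judged that dipole to be high in energy and very reactive. It thought partner B electronically unactivated, with only an ether-bearing methylene as its substituent. The forecaster expected a barrier above that of an acceptor-substituted partner.

Next, the two forming bonds. The forecaster reasoned that C4 and C5 were the two unsubstituted ends. It thought C4 the more carbanion-like terminus. It expected that pair to approach most closely. The methyl group on C6 and the ethoxymethyl group on C9 should keep the other pair further apart. C6 should also be the weaker nucleophile there.

Then the look of the saddle point. The forecaster expected a strongly exothermic step, with two pi bonds turned into two ring bonds. It expected both forming bonds to be still long at the saddle point. It concluded that the transition state should be early.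

That ends the forecast. I turn to the calculation now, one item at a time. Along the path the bonds change in one stage.

Energy comes next. The setting, unless another is named: enthalpy, ωB97M-V/def2-TZVP//B3LYP-D3(BJ)/def2-SVP, the gas phase, with a barrier measured from the complex of the two partners. How high is the climb? The calculation gives a barrier of 4.4 kcal/mol above the complex of the two partners, in enthalpy at ωB97M-V/def2-TZVP//B3LYP-D3(BJ)/def2-SVP in the gas phase. The blind forecast of 13.0 kcal/mol for the barrier in enthalpy above the complex of the two partners at ωB97M-V/def2-TZVP//B3LYP-D3(BJ)/def2-SVP in the gas phase came out 8.6 kcal/mol too high.

Where does the path end? The whole step comes to a reaction energy of -78.3 kcal/mol between the minima at the two ends of the path, in enthalpy at ωB97M-V/def2-TZVP//B3LYP-D3(BJ)/def2-SVP in the gas phase.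

What does the saddle point cost each partner? Here the electronic distortion energy of partner B at B3LYP-D3(BJ)/def2-SVP in the gas phase, 6.9 kcal/mol, is larger than that of partner A, 5.8 kcal/mol. The contact itself brings an electronic interaction energy of -14.9 kcal/mol between the two distorted partners at the transition state at B3LYP-D3(BJ)/def2-SVP in the gas phase.

Now the geometry, bond by bond. I take the pair at C6 and C9. The optimised structure has a C6-C9 distance of 2.52 Å at the transition state. The forecast of 2.45 Å for C6-C9 came out 0.07 Å too short, which counts as a hit. Then the pair at the unsubstituted ends. Here the saddle point shows a C4-C5 distance of 2.47 Å. The forecast of 2.20 Å for C4-C5 came out 0.27 Å too short. For scale, the product end of the path has a C6-C9 distance of 1.52 Å at the product end of the path and a C4-C5 distance of 1.50 Å.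

Distance is one gauge and bonding another. Charges are IAO charges and bond orders are Wiberg bond orders in the IAO basis, at B3LYP-D3(BJ)/def2-SVP. The saddle point has C6-C9 with a bond order of 0.19 at the transition state and C4-C5 with a bond order of 0.23. Inside partner A the calculation has C6-N2 with a bond order of 1.33 and C4-N2 with a bond order of 1.33. Inside partner B it has C9-C5 with a bond order of 2.62.

Next, the flow of electrons between the partners. Partner A has given up 0.16 e of charge at the transition state, and partner B has taken up 0.16 e of charge at the transition state. The frontier orbitals sit beside that: the gap from the HOMO of partner B to the LUMO of partner A at B3LYP-D3(BJ)/def2-SVP, 7.4 eV, is larger than the gap from the HOMO of partner A to the LUMO of partner B at B3LYP-D3(BJ)/def2-SVP, 4.7 eV.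

How far have the forming bonds come? C6-C9 has made 17% of its change in bond order at the transition state, and C4-C5 has made 20% of its change in bond order. C4-C5 and C6-C9 are about equally far along at the transition state. The two forming bonds have made 19% of their change in bond order on average at the transition state. As for the position of the saddle point, the blind forecast that the transition state would be early holds: the transition state is early.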